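Aryl groups sit on the two outer reacting atoms of `Fc1ccccc1/[N:4]=[CH:8]/[O:3][c:7]1ccccc1>>Fc1ccccc1[N:4]([CH:8]=[O:3])[c:7]1ccccc1`: O3 bears a phenyl ring through its carbon C7, and N4 bears an ortho-fluorophenyl ring. The two ring carbons next to C7 carry hydrogen, and C7 has O3 as its one bond outside the ring. On the second ring, the fluorine stands on one of the two carbons next to the ring carbon bonded to N4, and the other neighbour carries hydrogen. Between O3 and N4 stands C8, which has a single bond to O3, a double bond to N4 and one hydrogen. The reactant is an open chain of O3, C8 and N4 with an aryl group at either end, and it carries no formal charge. In the reaction, the phenyl ring moves from oxygen to nitrogen through its carbon C7: C7-O3 breaks and C7-N4 forms. Across the same three-atom chain, O3-C8 rises to a double bond and C8-N4 drops to a single bond. In the product, N4 bears two aryl rings and a formyl group, whose carbon C8 is doubly bonded to O3.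

The numbers of 54 reactions of our own computing, each, as drawn, a Chapman rearrangement, stand together on a card (a summary in numbers, counted over reactions of one class) of this reaction's class; they all start from an imidate with an aromatic ring on its oxygen and a carbon group on its nitrogen. A barrier counts from the minimum at the reactant end of the path; all energies are electronic, at ωB97M-V/def2-TZVP//B3LYP-D3(BJ)/def2-SVP in the gas phase. 44.4 kcal/mol is the card's median barrier, and 39.5 kcal/mol to 46.8 kcal/mol holds eight of ten of its barriers. As an estimate for a member left out, the median of the others has a mean absolute error of 2.8 kcal/mol; for 39% of the members it lies within two kcal/mol. This reaction's own estimate, made without it, is 44.3 kcal/mol. This reaction's barrier from the calculation itself is 44.5 kcal/mol. This barrier lies inside the span in which eight of ten of the card's barriers lie. The estimate stands 0.2 kcal/mol too low, which is smaller than the 2.8 kcal/mol that the card errs by on the mean. At the saddle point, for C7-N4 the card's middle eight tenths run from 1.80 Å to 1.93 Å, the card's estimate is 1.89 Å, the calculated length 1.91 Å; for C7-O3 the card's middle eight tenths run from 1.68 Å to 1.82 Å, the card's estimate is 1.77 Å, the calculated length 1.80 Å.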